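What sits at the reacting atoms? The reaction as drawn is `[CH:8]#[N+:3][S-:9].CS[CH:6]=[CH2:7]>>CS[C@H:6]1[CH:8]=[N:3][S:9][CH2:7]1`. C8 carries one hydrogen and a triple bond to N3, and N3 carries S9, which stands at the end of the chain. On the other molecule C6 bears a methylthio group, and C7 is a bare methylene end. Two bonds must form, C8-C6 and S9-C7. C6-C7 drops to a single bond, and C8-N3 is drawn double in the product. The product is a five-membered ring holding one sulfur, one nitrogen and three carbons.

As drawn, from left to right, this step is a 1,3-dipolar cycloaddition of a nitrile sulfide to an alkene.

What can be said before any number? The forecaster reasoned that the dipole was unusually high in energy. It reasoned that the weak nitrogen-sulfur linkage and the charge separation would be relieved in the product. The forecaster expected an exothermic step. It reasoned that the electron-rich alkene and the dipole's empty orbital should interact well, but it mistakenly put that orbital at the sulfur end, whereas the electrophilic end of a nitrile sulfide is the carbon. It expected dispersion between the two fragments to lower the electronic energy. The methylthio group should help to keep the barrier down.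

Before any height can be quoted, the kind of energy and the zero have to be fixed. What follows is electronic energy at ωB97M-V/def2-TZVP on geometries from B3LYP-D3(BJ)/def2-SVP in the gas phase wherever nothing else is named, with each barrier counted from the separated molecules. How high, then, is the saddle point? The calculation finds a 10.7 kcal/mol barrier in electronic energy above the separated molecules at ωB97M-V/def2-TZVP//B3LYP-D3(BJ)/def2-SVP in the gas phase. The blind forecast of 9.5 kcal/mol for the barrier in electronic energy above the separated molecules at ωB97M-V/def2-TZVP//B3LYP-D3(BJ)/def2-SVP in the gas phase lies 1.2 kcal/mol under the calculated value and counts as a hit.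

Does that figure stay put once the nuclei are allowed to vibrate? Next comes zero-point energy, with a 12.0 kcal/mol barrier in electronic energy with zero-point energy above the separated molecules at ωB97M-V/def2-TZVP//B3LYP-D3(BJ)/def2-SVP in the gas phase. Enthalpy brings an 11.1 kcal/mol barrier in enthalpy above the separated molecules at ωB97M-V/def2-TZVP//B3LYP-D3(BJ)/def2-SVP in the gas phase.

The next quantity is the one that rate theory uses: the full thermal cost of reaching the saddle point from the reactants at a stated temperature.

Here the harmonic treatment yields a 22.6 kcal/mol barrier in free energy (harmonic, 1 atm) above the separated molecules at ωB97M-V/def2-TZVP//B3LYP-D3(BJ)/def2-SVP in the gas phase. Going from electronic energy to free energy (harmonic, 1 atm) at B3LYP-D3(BJ)/def2-SVP in the gas phase raises the barrier, counted from the separated molecules, by 11.9 kcal/mol. What does the handling of the low modes do to this? Their treatment after Grimme yields a 23.0 kcal/mol barrier in free energy (low modes after Grimme, 1 atm) above the separated molecules at ωB97M-V/def2-TZVP//B3LYP-D3(BJ)/def2-SVP in the gas phase. And the standard state? Changing it yields a 20.7 kcal/mol barrier in free energy (harmonic, 1 M) above the separated molecules at ωB97M-V/def2-TZVP//B3LYP-D3(BJ)/def2-SVP in the gas phase. Both choices at once bring a 21.1 kcal/mol barrier in free energy (low modes after Grimme, 1 M) above the separated molecules at ωB97M-V/def2-TZVP//B3LYP-D3(BJ)/def2-SVP in the gas phase.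

The saddle point has been the same throughout. Where does the step lead?

The path has a -38.9 kcal/mol reaction energy in electronic energy between the minima at the two ends of the path at B3LYP-D3(BJ)/def2-SVP in the gas phase. The better level has a -47.0 kcal/mol reaction energy in electronic energy between the minima at the two ends of the path at ωB97M-V/def2-TZVP//B3LYP-D3(BJ)/def2-SVP in the gas phase. The separate molecules show a -52.3 kcal/mol reaction energy in electronic energy between the separate, relaxed molecules of the two sides at ωB97M-V/def2-TZVP//B3LYP-D3(BJ)/def2-SVP in the gas phase. On the energy of the whole step, the blind forecast of -52.0 kcal/mol for the reaction energy in electronic energy between the separate, relaxed molecules of the two sides at ωB97M-V/def2-TZVP//B3LYP-D3(BJ)/def2-SVP in the gas phase lies 0.3 kcal/mol over the calculated value and counts as a hit.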